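Two paths leave one and the same starting structure, `COC[C@@H:1]1[C:9](=O)[C:7](C)=[C:3]1C`, and the careful question is what really separates them. The drawing shows a four-membered ring. C1 carries a hydrogen and the methoxymethyl group, C9 is the carbonyl carbon, and C7 and C3 each carry a methyl group and share the ring's double bond. Both paths open the ring at one and the same place. C9-C1 breaks. C9-C7 rises to a double bond, C3-C1 rises to a double bond, and C7-C3 drops to a single bond. The oxygen stays on C9 throughout.

What differs, then, is only the geometry of the alkene at C3-C1. C1 is a stereocentre in the reactant and an alkene carbon in both products. The E-alkene path ends in `COC/C=C(\C)C(C)=C=O`, and the Z-alkene path ends in `COC/C=C(/C)C(C)=C=O`. Each name says which alkene forms, and nothing more.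

Three things have to be known before anything can be said about this fork. Do the two transition states differ at the bond that breaks? How high is each barrier? And where along its path does each saddle point stand?

Start with the breaking bond and its two end atoms. A word on the terms comes at this point: the charges are IAO charges and the bond orders are of Wiberg's kind, in the IAO basis, at B3LYP-D3(BJ)/def2-SVP. Held next to each other in the calculation, the two paths are about the same in the C9-C1 distance, the charge on C9 and the charge on C1, all at the transition state.

What has to be known next is the height of each barrier, and for that the energy convention must be plain. Energies are given in electronic energy at ωB97M-V/def2-TZVP//B3LYP-D3(BJ)/def2-SVP in the gas phase, unless something else is named, and a barrier is counted from the reactant at its lowest located minimum. With that in hand, the barrier in electronic energy above the reactant at its lowest located minimum at ωB97M-V/def2-TZVP//B3LYP-D3(BJ)/def2-SVP in the gas phase on the Z-alkene path, 30.7 kcal/mol, and that on the E-alkene path, 31.0 kcal/mol, are about the same. Before reading anything into two such numbers, a sceptic wants the gap between them stated outright. The barrier in electronic energy above the reactant at its lowest located minimum at ωB97M-V/def2-TZVP//B3LYP-D3(BJ)/def2-SVP in the gas phase of the E-alkene path and that of the Z-alkene path lie 0.3 kcal/mol apart, which counts as about the same. Can one path be singled out on these figures? The Z-alkene path and the E-alkene path lie too close to name a winner.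

Energy is one question, and place along the path is another. Does each saddle point stand at the same place between reactant and product? For the path to the one alkene, the Z-alkene transition state is late. For the path to the other, the E-alkene transition state is central.

The two products remain to be looked at, each with its own alkene geometry. How do they stand against the reactant? The reaction energy in electronic energy between the separate, relaxed molecules of the two sides at ωB97M-V/def2-TZVP//B3LYP-D3(BJ)/def2-SVP in the gas phase on the E-alkene path, 5.3 kcal/mol, is lower than that on the Z-alkene path, 6.9 kcal/mol.

One check is left, and a sceptic does not skip it. What do the barriers look like at the level used for the geometries themselves? The barrier in electronic energy above the reactant at its lowest located minimum at B3LYP-D3(BJ)/def2-SVP in the gas phase on the Z-alkene path, 28.4 kcal/mol, and that on the E-alkene path, 28.2 kcal/mol, are about the same.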